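The ethoxycarbonyl member: `CCOC(=O)/[CH:7]=[CH:2]/[O:8][CH2:1][C:9]#[CH:5]>>CCOC(=O)[C@H:7]([CH:5]=[C:9]=[CH2:1])[CH:2]=[O:8]`

The phenoxy member: `c1ccc(O/[CH:7]=[CH:2]/[O:8][CH2:1][C:9]#[CH:5])cc1>>c1ccc(O[C@@H:7]([CH:5]=[C:9]=[CH2:1])[CH:2]=[O:8])cc1`

The pair shown is made of two reactions of a single class: from left to right as drawn, a propargyl Claisen-type [3,3]-sigmatropic rearrangement to an allene each time.

One group differs between the two drawings: the ethoxycarbonyl member has an ester group on C7, bonded through its carbonyl carbon, and the phenoxy member has a phenoxy group there, bonded through its ether oxygen. On the left-hand side of each reaction, C7 is double-bonded to C2, C2 carries O8, and O8 carries the methylene carbon C1. C1 is bonded to C9, which is triple-bonded to the terminal carbon C5. On the right-hand side, C7 is a saturated carbon with one hydrogen, bonded to the varied group, to the aldehyde carbon C2 with its oxygen O8, and to C5 of an allene whose atoms run C5, C9, C1, with C1 as the methylene end. The bond changes are told once for both members. C7-C5 is the new bond, and O8-C1 is gone. C2-O8 rises to a double bond, C7-C2 drops to a single bond, C1-C9 rises to a double bond, and C9-C5 drops from a triple to a double bond. On both sides of each reaction, the varied group stands directly on C7, an atom whose bonds change.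

Structures are not part of the comparison: reactants and products are those of B3LYP-D3(BJ)/def2-SVP, and so are the harmonic frequencies; neither the level nor the medium changes: each number is a reaction energy at B3LYP-D3(BJ)/def2-SVP in the gas phase; reaction energies are ranked with their signs, the more negative being the lower, and not ranked at 1.0 kcal/mol or less apart; both reaction energies are defined alike: the difference between the reactant and the product, each at its lowest located minimum, with the left-hand side subtracted; free energy is meant at 298.15 K, with each molecule as an ideal gas at 1 atm.

In electronic energy, -15.9 kcal/mol is computed as the reaction energy of the ethoxycarbonyl member, -25.3 kcal/mol as that of the phenoxy member: the phenoxy member is lower in reaction energy by 9.4 kcal/mol.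

The ethoxycarbonyl member has a reaction energy of -18.2 kcal/mol in free energy, the phenoxy member one of -26.4 kcal/mol; the difference comes to 8.2 kcal/mol, and the lower value belongs to the phenoxy member.

On paper, the phenoxy member's reaction forwards and the ethoxycarbonyl member's backwards add up to an exchange, whose energy is the phenoxy member's reaction energy less the ethoxycarbonyl member's.

The ethoxycarbonyl member's reaction energy shifts by -2.3 kcal/mol between electronic energy and free energy; the phenoxy member's shifts by -1.1 kcal/mol; that takes the difference from -9.4 kcal/mol to -8.2 kcal/mol: a change of 1.2 kcal/mol.

For 79 pairs from 54 reactions of the class, the median sizes are 1.2 kcal/mol for the shift of a reaction energy and 0.9 kcal/mol for the change of a difference; in eight pairs out of ten the change stays at 1.5 kcal/mol or less; of 69 pairs with a lower member in electronic energy, that member is still the lower in free energy in 67, the other one in none, and the call is too close in 2; this pair was itself counted.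

Given a further pair from this class, the difference in electronic energy serves as the estimate in free energy, to within 1.5 kcal/mol eight times out of ten; the ranking is kept in 67 of 69 ranked pairs; for a single reaction energy the median shift is 1.2 kcal/mol, above the difference's 0.9 kcal/mol yet under two times that; the 1.5 kcal/mol reflects how the differences scatter, not how accurate the harmonic treatment is.

Carried over unchanged, this pair's difference would be off by 1.2 kcal/mol, within the 1.5 kcal/mol allowed; the ranking is the same both times: the phenoxy member lies lower in electronic energy and in free energy.

How often such an estimate holds was counted on some computed cases of the class; for further cases it may hold less often.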